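Take `[CH:3]#[N+:6][CH2-:2].C/[CH:7]=[CH:8]/Sc1ccccc1>>C[C@@H:7]1[CH:3]=[N:6][CH2:2][C@H:8]1Sc1ccccc1`: which bonds have to be made between the labelled atoms, and which have to go? As drawn, from left to right, this step is a 1,3-dipolar cycloaddition of a nitrile ylide to an alkene.

Start with the left side. You have `[CH:3]#[N+:6][CH2-:2]`, the ylide: a chain of three heavy atoms, with C3 carrying one hydrogen, N6 in the middle with a formal positive charge, and C2, a methylene end, with a formal negative charge. Its partner is `C/[CH:7]=[CH:8]/Sc1ccccc1`, an alkene with C7 and C8 as the doubly bonded pair: a methyl group sits on C7, a phenylthio group sits on C8, and the two groups are trans across the double bond as drawn. What is new on the right? C3-C7 forms and C2-C8 forms: two bonds. And what is gone? As drawn, no bond breaks. C7-C8 drops to a single bond, and the carbon-nitrogen triple bond of the ylide stands as a double bond in the product. That product is `C[C@@H:7]1[CH:3]=[N:6][CH2:2][C@H:8]1Sc1ccccc1`, a five-membered ring of C3, N6, C2, C8 and C7, with no formal charges. Both C7 and C8 are stereocentres as drawn.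

The energies are electronic, in the gas phase; by reaction energy is meant the difference between the separate, relaxed molecules of the two sides; only the level of the energy changes: the geometries are those of B3LYP-D3(BJ)/def2-SVP. The reaction energy of this step is -68.1 kcal/mol at B3LYP-D3(BJ)/def2-SVP, -74.9 kcal/mol at ωB97M-V/def2-TZVP; the shift is -6.8 kcal/mol. Within the class, over 262 counted steps, shifts run from -7.9 kcal/mol to -5.8 kcal/mol in eight cases of ten, with a median of -6.6 kcal/mol; among those counted, this step lies inside that span. With a further step of this class in hand, take 6.6 kcal/mol off its reaction energy at B3LYP-D3(BJ)/def2-SVP to estimate the one at ωB97M-V/def2-TZVP, usually to within 1.3 kcal/mol, as far as that span reaches from the median; such a margin covers the move from one level to the other and says nothing of the error left at the second. Worked on this step, -68.1 kcal/mol less 6.6 kcal/mol makes -74.7 kcal/mol; at ωB97M-V/def2-TZVP the calculation gives -74.9 kcal/mol; 0.2 kcal/mol apart, inside the margin.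

How often such an estimate holds was counted on some computed cases of the class; for further cases it may hold less often.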